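`C[C:2]1(C)[C:9](C(=O)C(F)(F)F)=[CH:8][CH2:5][S:3]1(=O)=O`

We have two bonds to break on this board, C2-S3 and C5-S3, so let us write the step out in full: `C[C:2]1(C)[C:9](C(=O)C(F)(F)F)=[CH:8][CH2:5][S:3]1(=O)=O>>C[C:2](C)=[C:9](C(=O)C(F)(F)F)[CH:8]=[CH2:5].O=[S:3]=O`. The ring on the left holds five atoms: S3, C2, C9, C8 and C5. C2 carries two methyl groups, C9 carries the trifluoroacetyl group, and S3 carries its two oxygens. In the diene on the right, C2-C9 rises to a double bond, C8-C5 rises to a double bond, and C9-C8 drops to a single bond. Sulfur stands apart there with both of its oxygens.

The step drawn here, read from left to right, is a cheletropic loss of sulfur dioxide from a 3-sulfolene to a diene.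

We have one set of geometries to work with: the saddle point and the minima on both sides were optimised at B3LYP-D3(BJ)/def2-SVP, and every other level on our board is a single point on those geometries. How high does the saddle point stand above the reactant? What does the reaction energy come to, and how far do both numbers differ from level to level?

Unless something else is named, barriers are counted from the reactant at its lowest located minimum and given in electronic energy, in the gas phase, at B3LYP-D3(BJ)/def2-SVP. For our starting point, the calculation gives a 23.8 kcal/mol barrier at B3LYP-D3(BJ)/def2-SVP in the gas phase, in electronic energy, above the reactant at its lowest located minimum. Beside it we write a 14.4 kcal/mol reaction energy at B3LYP-D3(BJ)/def2-SVP in the gas phase, in electronic energy, between the separate, relaxed molecules of the two sides.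

What happens when we take the dispersion term away? Those same structures yield a 23.2 kcal/mol barrier at B3LYP/def2-SVP//B3LYP-D3(BJ)/def2-SVP in the gas phase, in electronic energy, above the reactant at its lowest located minimum. For the whole step we now have a 5.5 kcal/mol reaction energy at B3LYP/def2-SVP//B3LYP-D3(BJ)/def2-SVP in the gas phase, in electronic energy, between the separate, relaxed molecules of the two sides. At B3LYP-D3(BJ)/def2-SVP, in electronic energy, the D3(BJ) dispersion term moves the barrier, counted from the reactant at its lowest located minimum, by 0.6 kcal/mol: the two values count as about the same.

Now we change functional and basis set at one stroke, with M06-2X/6-311+G(d,p). The climb to the saddle point comes out as a 32.7 kcal/mol barrier at M06-2X/6-311+G(d,p)//B3LYP-D3(BJ)/def2-SVP in the gas phase, in electronic energy, above the reactant at its lowest located minimum. For the whole step we find an 18.7 kcal/mol reaction energy at M06-2X/6-311+G(d,p)//B3LYP-D3(BJ)/def2-SVP in the gas phase, in electronic energy, between the separate, relaxed molecules of the two sides. With B3LYP-D3(BJ)/def2-SVP as the reference, M06-2X/6-311+G(d,p)//B3LYP-D3(BJ)/def2-SVP gives a barrier, counted from the reactant at its lowest located minimum, that is 8.9 kcal/mol higher, in electronic energy in the gas phase.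

We keep that basis set and turn to ωB97X-D/6-311+G(d,p). Here the climb comes out as a 34.0 kcal/mol barrier at ωB97X-D/6-311+G(d,p)//B3LYP-D3(BJ)/def2-SVP in the gas phase, in electronic energy, above the reactant at its lowest located minimum. The step as a whole comes with a 16.4 kcal/mol reaction energy at ωB97X-D/6-311+G(d,p)//B3LYP-D3(BJ)/def2-SVP in the gas phase, in electronic energy, between the separate, relaxed molecules of the two sides. With B3LYP-D3(BJ)/def2-SVP as the reference, ωB97X-D/6-311+G(d,p)//B3LYP-D3(BJ)/def2-SVP gives a barrier, counted from the reactant at its lowest located minimum, that is 10.2 kcal/mol higher, in electronic energy in the gas phase.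

One entry remains on our board. The climb now stands at a 36.0 kcal/mol barrier at PBE0-D3(BJ)/def2-TZVP//B3LYP-D3(BJ)/def2-SVP in the gas phase, in electronic energy, above the reactant at its lowest located minimum. The step as a whole comes with a 28.2 kcal/mol reaction energy at PBE0-D3(BJ)/def2-TZVP//B3LYP-D3(BJ)/def2-SVP in the gas phase, in electronic energy, between the separate, relaxed molecules of the two sides. With B3LYP-D3(BJ)/def2-SVP as the reference, PBE0-D3(BJ)/def2-TZVP//B3LYP-D3(BJ)/def2-SVP gives a barrier, counted from the reactant at its lowest located minimum, that is 12.2 kcal/mol higher, in electronic energy in the gas phase.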